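`C[N:9]1[CH2:1][C@@:6](C)(c2cc(F)cc(F)c2)[C:2]1=O`

Two groups, a methyl and a difluorophenyl ring, sit on C6 of `C[N:9]1[CH2:1][C@@:6](C)(c2cc(F)cc(F)c2)[C:2]1=O`. On one side of C6 stands the carbonyl carbon C2, on the other the methylene carbon C1, which carries no further substituent. N9 bears a methyl group and is bonded to both C1 and C2. The ring of this molecule has four atoms.

The step as drawn is `C[N:9]1[CH2:1][C@@:6](C)(c2cc(F)cc(F)c2)[C:2]1=O>>C[N:9]=[C:2]=O.C[C:6](c1cc(F)cc(F)c1)=[CH2:1]`. As drawn, from left to right, this step is a [2+2] cycloreversion of a beta-lactam to an alkene and an isocyanate.

Two bonds break: C6-C2 and C1-N9. In the drawn products, C6-C1 rises to a double bond and N9-C2 rises to a double bond. The methyl and difluorophenyl groups stay on C6, and the carbonyl oxygen stays on C2. How long are the breaking bonds at the transition state? How far has each come, and where between reactant and products does that point lie? How high is the barrier, and where does the step end?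

Charges are IAO charges and bond orders are Wiberg bond orders in the IAO basis, at B3LYP-D3(BJ)/def2-SVP. The reactant minimum has C6-C2 measuring 1.56 Å at the reactant end of the path and C1-N9 measuring 1.46 Å. The optimised saddle point has C6-C2 at 1.98 Å and C1-N9 at 2.14 Å at the transition state. In terms of bonding at this point, the bond order of C1-N9 at the transition state, 0.29, is smaller than that of C6-C2, 0.37. C6-C2 has made 57% of its change in bond order at the transition state, and C1-N9 has made 70% of its change in bond order. On average the two breaking bonds stand at 64% of their change in bond order, with a synchronicity of 0.90 at the transition state.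

What of the two bonds that the products draw as double? The same saddle point holds a bond order of 1.32 for C6-C1 at the transition state and a bond order of 1.54 for N9-C2. What charge does N9 carry along the way? The calculation places a charge of -0.19 e on N9 at the reactant end of the path and a charge of -0.39 e on N9 at the transition state.

As for the position on the path, the transition state is late, and along the path the bonds change in one stage.

Now the energies. Unless something else is named, an energy here is a free energy (harmonic, 1 atm) at ωB97M-V/def2-TZVP on geometries from B3LYP-D3(BJ)/def2-SVP in the gas phase and a barrier is counted from the minimum at the reactant end of the path. The climb to the saddle point comes out as a barrier that comes to 54.3 kcal/mol above the minimum at the reactant end of the path, in free energy (harmonic, 1 atm) at ωB97M-V/def2-TZVP//B3LYP-D3(BJ)/def2-SVP in the gas phase. The end of the step is given by a 4.4 kcal/mol reaction energy between the minima at the two ends of the path, in free energy (harmonic, 1 atm) at ωB97M-V/def2-TZVP//B3LYP-D3(BJ)/def2-SVP in the gas phase.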